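`C[S@:4](=[O:3])[C:6](C)(C)[CH2:1]C1CCC1`

A: Start with the groups on the reacting atoms. S4 carries a methyl group and O3, and it is bonded to C6. C6 carries two methyl groups and is joined to C1, which bears the cyclobutyl group and H1.

B: And the step as drawn?

A: It is `C[S@:4](=[O:3])[C:6](C)(C)[CH2:1]C1CCC1>>C[S:4][OH:3].C[C:6](C)=[CH:1]C1CCC1`.

B: Which bonds change?

A: H1-O3 forms, while H1-C1 and C6-S4 break, C1-C6 rises to a double bond, and S4-O3 drops to a single bond. S4 keeps its methyl group and O3, which now carries the former H1. C6 keeps both methyl groups, and C1 keeps the cyclobutyl group.

A: As drawn, from left to right, this step is a sulfoxide syn elimination.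

B: What would a forecaster expect from these structures, before any number?

A: The forecaster reasoned that a tertiary C6 would weaken C6-S4. It expected the trisubstituted alkene to help the product and the transition state alike. The forecaster concluded that both effects should put the barrier on the low side.

B: And the balance between the two sides?

A: The forecaster reasoned that losing C6-S4 and H1-C1 would be repaid only by H1-O3 and a new pi bond between C1 and C6. It expected the two separate molecules to lie uphill of the reactant in electronic energy.

B: Then let us have the calculation. What is the climb?

A: Here the level is ωB97M-V/def2-TZVP//B3LYP-D3(BJ)/def2-SVP in the gas phase, energies are told in electronic energy and a barrier is measured from the reactant at its lowest located minimum, save where something else is named. The saddle point of this step gives a 34.7 kcal/mol barrier in electronic energy above the reactant at its lowest located minimum at ωB97M-V/def2-TZVP//B3LYP-D3(BJ)/def2-SVP in the gas phase. The blind forecast of 25.0 kcal/mol for the barrier in electronic energy above the reactant at its lowest located minimum at ωB97M-V/def2-TZVP//B3LYP-D3(BJ)/def2-SVP in the gas phase came out 9.7 kcal/mol too low.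

B: Does that climb depend on the level?

A: One set of structures, the saddle point and the minima on both sides as optimised at B3LYP-D3(BJ)/def2-SVP, gives a barrier in electronic energy above the reactant at its lowest located minimum in the gas phase of 22.6 kcal/mol at B3LYP-D3(BJ)/def2-SVP, 31.1 kcal/mol at M06-2X/6-31G(d), 29.1 kcal/mol at ωB97X-D/6-311+G(d,p), 33.6 kcal/mol at ωB97X-D/def2-TZVP and 34.7 kcal/mol at ωB97M-V/def2-TZVP.

B: Set them against the level of the geometry, one by one.

A: With B3LYP-D3(BJ)/def2-SVP as the reference, M06-2X/6-31G(d)//B3LYP-D3(BJ)/def2-SVP gives a barrier, counted from the reactant at its lowest located minimum, that is 8.5 kcal/mol higher, in electronic energy in the gas phase.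

B: And the next one?

A: With B3LYP-D3(BJ)/def2-SVP as the reference, ωB97X-D/6-311+G(d,p)//B3LYP-D3(BJ)/def2-SVP gives a barrier, counted from the reactant at its lowest located minimum, that is 6.5 kcal/mol higher, in electronic energy in the gas phase. The last comparison runs the same way: with B3LYP-D3(BJ)/def2-SVP as the reference, ωB97X-D/def2-TZVP//B3LYP-D3(BJ)/def2-SVP gives a barrier, counted from the reactant at its lowest located minimum, that is 11.0 kcal/mol higher, in electronic energy in the gas phase.

B: Where does the step lead?

A: The separated products give a reaction energy of 17.4 kcal/mol in electronic energy between the separate, relaxed molecules of the two sides at ωB97M-V/def2-TZVP//B3LYP-D3(BJ)/def2-SVP in the gas phase. The blind forecast of 13.0 kcal/mol for the reaction energy in electronic energy between the separate, relaxed molecules of the two sides at ωB97M-V/def2-TZVP//B3LYP-D3(BJ)/def2-SVP in the gas phase came out 4.4 kcal/mol too low.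

B: And along the path itself?

A: The path has a reaction energy of 7.3 kcal/mol in electronic energy between the minima at the two ends of the path at ωB97M-V/def2-TZVP//B3LYP-D3(BJ)/def2-SVP in the gas phase. It also has a reaction energy of -2.5 kcal/mol in electronic energy between the minima at the two ends of the path at B3LYP-D3(BJ)/def2-SVP in the gas phase.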